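How high is the barrier of the step `C1CO[B:6]([O:7][CH:3]=[CH2:8])O1.C[CH:1]=[O:4]>>C[C@H:1]([CH2:8][CH:3]=[O:7])[O:4][B:6]1OCCO1` at each level of theory, and how far do the levels differ for this one saddle point?

C8-C1 and B6-O4 have to form, and O7-B6 has to break. C3-O7 rises to a double bond, C8-C3 drops to a single bond, and O4-C1 drops to a single bond. On the left, B6 sits in a ring of five as drawn, with two ring oxygens and O7 on it; O7 carries C3, and C3 is doubly bonded to the methylene end C8. The other molecule has C1 with a methyl group, a hydrogen and a double bond to O4. On the right, C1 holds the methyl group, the hydrogen, O4 and C8; C8 is joined to C3, which is now an aldehyde carbon doubly bonded to O7, and B6, still in its ring of five, stands on O4. As drawn, from left to right, this step is an aldol addition of a boron enolate to an aldehyde over a ring of six in which boron passes from the enolate's oxygen to the aldehyde's.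

At the saddle point the reacting atoms C1, C8, C3, O7, B6 and O4 form a ring of six, and its shape is a chair. That saddle point and the minima on both sides were optimised at B3LYP-D3(BJ)/def2-SVP in the gas phase; each other level is a single point on those structures. Two questions stand open. How high does the saddle point stand above the separated molecules at each level? And what reaction energy does each level assign to the step?

What follows is electronic energy at B3LYP-D3(BJ)/def2-SVP in the gas phase wherever nothing else is named, with each barrier counted from the separated molecules.

The calculation gives the step a barrier in electronic energy above the separated molecules at B3LYP-D3(BJ)/def2-SVP in the gas phase that comes to 6.5 kcal/mol. The first single point yields a barrier in electronic energy above the separated molecules at M06-2X/6-311+G(d,p)//B3LYP-D3(BJ)/def2-SVP in the gas phase that comes to 9.2 kcal/mol. The second single point yields a barrier in electronic energy above the separated molecules at ωB97M-V/def2-TZVP//B3LYP-D3(BJ)/def2-SVP in the gas phase that comes to 10.4 kcal/mol.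

Now the reaction energies, in the same order. The step from the two molecules on the left to the one on the right carries a -27.9 kcal/mol reaction energy in electronic energy between the separate, relaxed molecules of the two sides at B3LYP-D3(BJ)/def2-SVP in the gas phase. The first single point assigns it a -27.1 kcal/mol reaction energy in electronic energy between the separate, relaxed molecules of the two sides at M06-2X/6-311+G(d,p)//B3LYP-D3(BJ)/def2-SVP in the gas phase. The second assigns it a -26.1 kcal/mol reaction energy in electronic energy between the separate, relaxed molecules of the two sides at ωB97M-V/def2-TZVP//B3LYP-D3(BJ)/def2-SVP in the gas phase.

Two shifts of the barrier remain, each taken against the level of the geometry. Going from B3LYP-D3(BJ)/def2-SVP to M06-2X/6-311+G(d,p)//B3LYP-D3(BJ)/def2-SVP, in electronic energy in the gas phase, raises the barrier, counted from the separated molecules, by 2.7 kcal/mol. Going from B3LYP-D3(BJ)/def2-SVP to ωB97M-V/def2-TZVP//B3LYP-D3(BJ)/def2-SVP, in electronic energy in the gas phase, raises the barrier, counted from the separated molecules, by 3.9 kcal/mol.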